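In `[H]/[N:7]=[C:2](\N)N[NH:9][CH:1]=O>>N[C:2]1([NH:7][CH:1]=O)N[NH:9]1`, the reacting carbon C2 of the reactant carries three nitrogen substituents: an amino group, the imine nitrogen N7 with its hydrogen, and an unlabelled nitrogen bonded in turn to N9, while N9 bears one hydrogen and the formyl group, whose carbon is C1. Two carbon-nitrogen bonds form, a carbon-nitrogen bond breaks and a carbon-nitrogen double bond becomes a single bond: this pattern the step shares with the other members of its class, steps that start from one molecule, all from a public data set, all recomputed at one level. In the steps of one class the same bonds change and the same ones share an atom; the members have at most 10 non-hydrogen atoms. The reactant `[H]/[N:7]=[C:2](\N)N[NH:9][CH:1]=O` is a neutral open chain and holds no ring. C1 has one hydrogen and a double bond to oxygen, and N9 is its one nitrogen neighbour. Two links at the formyl carbon change: N9-C1 breaks, which parts the formyl group from N9, and C1-N7 forms, which attaches that group to N7. At C2, the bond C2-N7 drops to a single bond and N9-C2 forms. At the saddle point, C1, C2, N7 and N9 make up a ring of four atoms. The neutral product `N[C:2]1([NH:7][CH:1]=O)N[NH:9]1` has a new three-membered ring of C2, N9 and the unlabelled nitrogen. C2 now bears four nitrogens, two of them in that ring, and N7 bears the formyl group and one hydrogen. Both barriers count from the minimum at the reactant end of the path, at B3LYP-D3(BJ)/def2-SVP in the gas phase, with geometries and harmonic frequencies of that level; in this class one molecule passes through the saddle point. At absolute zero the vibrations still hold energy, the zero-point energy; its change up to the saddle point corrects the electronic barrier. For this step the calculation gives 64.6 kcal/mol in electronic energy and 63.1 kcal/mol with zero-point energy: its correction is -1.5 kcal/mol. Counted over 97 of the class's steps, the correction has a median of -1.9 kcal/mol; the middle four fifths reach from -3.4 kcal/mol to -1.0 kcal/mol; the step told here lies inside that range. To estimate a further step of this class, take 1.9 kcal/mol off its electronic barrier and expect to be within 1.5 kcal/mol, as for at least four in five counted steps. 64.6 kcal/mol less 1.9 kcal/mol leaves 62.7 kcal/mol; computed: 63.1 kcal/mol; the gap, 0.4 kcal/mol, lies inside the margin.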